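Which bonds have to be made and which broken to go from left to right in `C[C:3](=[O:2])[C:1](c1ccccn1)=[C:5]=[O:8].C[C:10]#[C:6]C>>C[c:3]1[o:2][c:10](C)[c:6](C)[c:5](=[O:8])[c:1]1-c1ccccn1`? As drawn, from left to right, this step is a [4+2] cycloaddition of an alpha-oxoketene with an alkyne to a 4H-pyran-4-one. Two bonds form, O2-C10 and C5-C6, and none breaks; the remaining changes lie in bonds that stay between their atoms and alter in order.

What does each molecule bring to these bonds? In the alpha-oxoketene, C1 carries three things: a double bond to C5, a single bond to C3, and a pyridine ring joined through the ring carbon next to its nitrogen. C5 is the ketene carbon, doubly bonded to both C1 and O8. C3 holds a methyl group and a double bond to O2. The atoms O2, C3, C1 and C5 make an unbroken chain, with O2 and C5 at its ends. In the alkyne, C10 and C6 share a triple bond, and each carries one methyl group and nothing else.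

Where does the alkyne join the chain? O2 bonds to C10 and C5 bonds to C6, and these two new bonds close a six-membered ring of O2, C3, C1, C5, C6 and C10. Both alkyne carbons bear the same group, and swapping them gives the same product.

What becomes of the bonds already present? O2-C3 drops to a single bond, C3-C1 rises to a double bond, and C1-C5 drops to a single bond. C10-C6, triple in the alkyne, is a double bond in the new ring. O2 is now the ring oxygen, and O8 is the carbonyl oxygen on the ring carbon C5. No hydrogen moves, and the product holds every atom of the two reactants.

The geometries come from B3LYP-D3(BJ)/def2-SVP; the barriers, electronic energies in the gas phase, count from the separated molecules. The barrier of this step: 17.7 kcal/mol at B3LYP-D3(BJ)/def2-SVP; 23.8 kcal/mol at ωB97M-V/def2-TZVP; the move, +6.1 kcal/mol. In its class, 127 steps computed alike, the same change comes to +7.4 kcal/mol in the median and to between +6.1 kcal/mol and +8.2 kcal/mol in eight of ten: this step lies at the lower edge of that span. What to allow for on a next step of this class computed alike: 1.3 kcal/mol around the barrier at B3LYP-D3(BJ)/def2-SVP with the class's median added, as in eight of ten or more of these steps. For this step the sum is 25.1 kcal/mol and the barrier at ωB97M-V/def2-TZVP 23.8 kcal/mol: 1.3 kcal/mol apart, within the allowance; without the median added the miss is 6.1 kcal/mol; this step is itself among the 127 steps counted.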